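`CC(=O)[C:3]#[N+:9][O-:7].C=CC[CH:1]=[CH2:4]`

Look at the ring in which the bonds change: at the saddle point the reacting atoms C1, C3, N9, O7 and C4 form a ring of five atoms. Where do these atoms come from? Three of them, C3, N9 and O7, lie in a row in `CC(=O)[C:3]#[N+:9][O-:7]`, where C3 also carries the acetyl group, N9 has a formal positive charge and O7 a formal negative one. The other two, C1 and C4, are one of the two double bonds of `C=CC[CH:1]=[CH2:4]`; C4 is the methylene end, and C1 bears the chain that leads to the second double bond, which stays as it is. Which bonds must be made? C3-C1 forms and O7-C4 forms, and you arrive at `C=CC[C@@H:1]1[C:3](C(C)=O)=[N:9][O:7][CH2:4]1`. In the drawn structures C3-N9 drops to a double bond and C1-C4 drops to a single bond. The acetyl group remains on C3, the allyl group on C1.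

Now to the energies, and you need a convention for them: energies are given in electronic energy at B3LYP-D3(BJ)/def2-SVP in the gas phase, unless something else is named, and a barrier is counted from the separated molecules. The saddle point and the minima on both sides were optimised at B3LYP-D3(BJ)/def2-SVP, and every other level is a single point on those structures. So here is what is open. How high is the barrier at the geometry's own level? What does each of the other levels do to that number?

Take the shifts before the barriers, one level after another. For the change of level within the same basis set, going from B3LYP-D3(BJ)/def2-SVP to PBE0-D3(BJ)/def2-SVP//B3LYP-D3(BJ)/def2-SVP, in electronic energy in the gas phase, moves the barrier, counted from the separated molecules, by 0.6 kcal/mol, which counts as about the same. Next, going from B3LYP-D3(BJ)/def2-SVP to PBE0-D3(BJ)/def2-TZVP//B3LYP-D3(BJ)/def2-SVP, in electronic energy in the gas phase, raises the barrier, counted from the separated molecules, by 2.8 kcal/mol. What about the third level in the row? There, going from B3LYP-D3(BJ)/def2-SVP to M06-2X/6-311+G(d,p)//B3LYP-D3(BJ)/def2-SVP, in electronic energy in the gas phase, raises the barrier, counted from the separated molecules, by 4.9 kcal/mol. With that same basis set, going from B3LYP-D3(BJ)/def2-SVP to ωB97X-D/6-311+G(d,p)//B3LYP-D3(BJ)/def2-SVP, in electronic energy in the gas phase, raises the barrier, counted from the separated molecules, by 5.0 kcal/mol. And to close the row, going from B3LYP-D3(BJ)/def2-SVP to ωB97M-V/def2-TZVP//B3LYP-D3(BJ)/def2-SVP, in electronic energy in the gas phase, raises the barrier, counted from the separated molecules, by 4.9 kcal/mol.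

Now you can take in the barriers themselves. The optimisation itself yields a barrier in electronic energy above the separated molecules at B3LYP-D3(BJ)/def2-SVP in the gas phase that comes to 5.6 kcal/mol. The single point that comes next in our order has a barrier in electronic energy above the separated molecules at PBE0-D3(BJ)/def2-SVP//B3LYP-D3(BJ)/def2-SVP in the gas phase that comes to 6.2 kcal/mol. After it you meet a barrier in electronic energy above the separated molecules at PBE0-D3(BJ)/def2-TZVP//B3LYP-D3(BJ)/def2-SVP in the gas phase that comes to 8.4 kcal/mol. The calculation then finds a barrier in electronic energy above the separated molecules at M06-2X/6-311+G(d,p)//B3LYP-D3(BJ)/def2-SVP in the gas phase that comes to 10.5 kcal/mol. Then comes a barrier in electronic energy above the separated molecules at ωB97X-D/6-311+G(d,p)//B3LYP-D3(BJ)/def2-SVP in the gas phase that comes to 10.6 kcal/mol. The row of barriers ends with a barrier in electronic energy above the separated molecules at ωB97M-V/def2-TZVP//B3LYP-D3(BJ)/def2-SVP in the gas phase that comes to 10.5 kcal/mol.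

And what does the step give back once the product ring is closed? For the geometry's own level you have a reaction energy of -48.7 kcal/mol in electronic energy between the separate, relaxed molecules of the two sides at B3LYP-D3(BJ)/def2-SVP in the gas phase. The next entry is a reaction energy of -55.4 kcal/mol in electronic energy between the separate, relaxed molecules of the two sides at PBE0-D3(BJ)/def2-SVP//B3LYP-D3(BJ)/def2-SVP in the gas phase. Then you read a reaction energy of -52.2 kcal/mol in electronic energy between the separate, relaxed molecules of the two sides at PBE0-D3(BJ)/def2-TZVP//B3LYP-D3(BJ)/def2-SVP in the gas phase. After that stands a reaction energy of -54.4 kcal/mol in electronic energy between the separate, relaxed molecules of the two sides at M06-2X/6-311+G(d,p)//B3LYP-D3(BJ)/def2-SVP in the gas phase. Then there is a reaction energy of -52.2 kcal/mol in electronic energy between the separate, relaxed molecules of the two sides at ωB97X-D/6-311+G(d,p)//B3LYP-D3(BJ)/def2-SVP in the gas phase. The closing entry is a reaction energy of -54.5 kcal/mol in electronic energy between the separate, relaxed molecules of the two sides at ωB97M-V/def2-TZVP//B3LYP-D3(BJ)/def2-SVP in the gas phase.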